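`[CH:4]#[N+:6][O-:5].C/[CH:7]=[N:2]/c1ccccc1>>C[C@@H:7]1[O:5][N:6]=[CH:4][N:2]1c1ccccc1`

`FC(F)(F)[C:4]#[N+:6][O-:5].C/[CH:7]=[N:2]/c1ccccc1>>C[C@@H:7]1[O:5][N:6]=[C:4](C(F)(F)F)[N:2]1c1ccccc1`

Each of the two reactions drawn here, read from left to right, is a 1,3-dipolar cycloaddition of a nitrile oxide to an imine.

Only the group on C4 differs: the hydrogen member has a hydrogen atom there, and the trifluoromethyl member has a trifluoromethyl group, a carbon bearing three fluorines. Each member starts from two molecules. One is a nitrile oxide, a chain of C4, N6 and O5 with a triple bond between C4 and N6, a formal positive charge on N6 and a formal negative charge on O5. The other, the same in both members, is an imine: C7 is double-bonded to N2, C7 carries a methyl group and a hydrogen, and N2 carries a phenyl ring.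

In both members two bonds form, C4-N2 and O5-C7, and each joins an end of the nitrile oxide to an end of the imine. C4-N6 drops to a double bond and N2-C7 drops to a single bond. No bond breaks in the drawing. The changed group sits directly on a reacting atom: C4 is the nitrile oxide carbon that takes on the new bond to N2. Each product is a neutral five-membered ring running C7, O5, N6, C4, N2 and back to C7. Its one ring double bond is C4-N6, and C7 is drawn as a stereocentre with a single configuration.

Both media use one set of geometries, optimised in the gas phase; the two barriers have the same kind of zero: the separated molecules; which barrier is the lower is said only for gaps over 1.0 kcal/mol; all barriers here are electronic energies from one level, B3LYP-D3(BJ)/def2-SVP.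

The hydrogen member comes to a barrier of 8.0 kcal/mol in the gas phase, the trifluoromethyl member to one of 2.0 kcal/mol; the trifluoromethyl member's is the lower by 6.0 kcal/mol.

In a conductor-like polarizable continuum model of toluene one finds a barrier of 9.2 kcal/mol for the hydrogen member and of 2.5 kcal/mol for the trifluoromethyl member: the two lie 6.7 kcal/mol apart, and the trifluoromethyl member has the lower barrier.

With the change of medium the hydrogen member's barrier moves by +1.2 kcal/mol and the trifluoromethyl member's by +0.5 kcal/mol; the trifluoromethyl member's barrier less the hydrogen member's makes a gap of -6.0 kcal/mol before the change and of -6.7 kcal/mol after, a move of 0.7 kcal/mol.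

Among 69 counted pairs that 60 reactions of the class form, a single barrier moves by a median of 1.3 kcal/mol, the gap of a pair by a median of 0.2 kcal/mol, signs left aside; eight of ten gaps stay within 0.9 kcal/mol; where the gap is called in the gas phase, in 58 pairs, the order holds in the conductor-like model of toluene in 54, turns in none and is too close to call in 4; this pair is one of those counted.

With a further pair of the class in view, carry the gap over from the gas phase to the conductor-like model of toluene unchanged and allow 0.9 kcal/mol, which covers eight cases of ten; a single barrier is another matter: its median move, 1.3 kcal/mol, is at least twice the gap's, 0.2 kcal/mol; none of these numbers says how accurate the continuum model is.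

This pair's own move of the gap, 0.7 kcal/mol, lies within the 0.9 kcal/mol that covers eight cases of ten; the order of the two holds, with the trifluoromethyl member the lower in the gas phase as in the conductor-like model of toluene.

How often such an estimate holds was counted on some computed cases of the class; for further cases it may hold less often.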